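`[CH:3]1=[CH:6][CH2:9][S:5][CH:4]=[CH:2]1`

Sulfur S5 in `[CH:3]1=[CH:6][CH2:9][S:5][CH:4]=[CH:2]1` stands between two ring carbons: C9, a methylene group, and C4, which carries one hydrogen. Next to these lie C6 and C2, and C3 stands between those two; each of the three carries one hydrogen, and no ring carbon bears a substituent. The two double bonds of the ring are C6-C3 and C2-C4.

What stands on the other side? The product is `[CH:3](/[CH:6]=[CH2:9])=[CH:2]/[CH:4]=[S:5]`, an unbranched open chain with sulfur at one end and a methylene group at the other. The step drawn here, read from left to right, is a six-electron ring opening of a 2H-thiopyran, in which the bond from sulfur to the saturated ring carbon breaks, to an open-chain thiocarbonyl compound with a cis middle double bond.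

Which bonds are gone, and which are new? S5-C9 breaks. No atom takes a new partner. S5-C4 rises to a double bond, C9-C6 rises to a double bond, and C3-C2 rises to a double bond. C6-C3 drops to a single bond and C2-C4 drops to a single bond.

What sits at the two chain ends? S5 is bonded to C4 alone and bears no hydrogen. C9 is bonded to C6 and to two hydrogens.

The comparison is of electronic energies in the gas phase; each reaction energy is taken between the reactant and the product, each at its lowest located minimum; both levels are run on one set of geometries, from B3LYP-D3(BJ)/def2-SVP. For this step the calculation gives a reaction energy of 12.9 kcal/mol at B3LYP-D3(BJ)/def2-SVP and of 18.2 kcal/mol at ωB97M-V/def2-TZVP; the shift is +5.3 kcal/mol. Over 290 counted steps of this class, the median shift is +5.6 kcal/mol, with eight of ten between +3.8 kcal/mol and +7.0 kcal/mol; this step is among those counted and lies inside that span. Given a further step of the class, add 5.6 kcal/mol to the value at B3LYP-D3(BJ)/def2-SVP, and the result estimates its reaction energy at ωB97M-V/def2-TZVP, allowing 1.8 kcal/mol, as far as that span reaches from the median; that margin is on the change of level alone. Applied to this step, the rule turns 12.9 kcal/mol into 18.5 kcal/mol (plus 5.6 kcal/mol); the value computed at ωB97M-V/def2-TZVP is 18.2 kcal/mol, a gap of 0.3 kcal/mol, inside the margin.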